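Which end of the azide bonds to which carbon of the alkyne here, and what does each choice involve?

Let us start with what the drawing itself tells us. Here is the reaction with its reacting atoms labelled: `C=C[N:3]=[N+:9]=[N-:1].c1coc([C:8]#[CH:6])c1>>C=C[n:3]1[n:9][n:1][c:8](-c2ccco2)[cH:6]1`. That is one of two possible outcomes, and we will come to the other in a moment. Look at the azide `C=C[N:3]=[N+:9]=[N-:1]`. N3 carries the vinyl group, N9 stands in the middle of the chain, and N1 is the terminal nitrogen with nothing else attached. Now look at the alkyne `c1coc([C:8]#[CH:6])c1`. C8 carries the furan ring, and C6 carries a hydrogen.

Each end of the azide can meet either alkyne carbon, and that is the fork. On one path N3-C6 forms and N1-C8 forms, and the product is `C=C[n:3]1[cH:6][c:8](-c2ccco2)[n:1][n:9]1`. We will call this the path with the substituted carbon at the terminal nitrogen. On the other path N3-C8 forms and N1-C6 forms, and the product is `C=Cn1nncc1-c1ccco1`. This is the path with the substituted carbon at the substituted nitrogen. Two bonds form on each path, and both products hold a five-membered ring. In the second product the furan ring and the vinyl group stand on neighbouring ring atoms.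

What might one look for before any calculation? The forecaster mistook N1 for the nucleophilic end of the azide and N3 for its electrophilic end, when in an azide the substituted nitrogen is the nucleophilic end and the terminal nitrogen the electrophilic one. The forecaster thought that the furan ring would donate into the triple bond and make C6 the nucleophilic carbon. From that mistaken view of the azide, the forecaster argued that nucleophilic C6 would pair best with the supposedly electrophilic N3. That pairing would also keep the furan ring away from the vinyl group. On the other path the two groups would come together on adjacent ring atoms, and that contact should add some distortion. The forecaster expected that the path with the substituted carbon at the terminal nitrogen would have the lower barrier.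

What follows is electronic energy at ωB97M-V/def2-TZVP on geometries from B3LYP-D3(BJ)/def2-SVP in the gas phase, with each barrier counted from the separated molecules, wherever nothing else is named. Now the two barriers: the blind forecast that the substituted carbon at terminal nitrogen path would have the lower barrier does not hold: the barrier in electronic energy above the separated molecules at ωB97M-V/def2-TZVP//B3LYP-D3(BJ)/def2-SVP in the gas phase on the substituted carbon at substituted nitrogen path, 19.6 kcal/mol, and that on the substituted carbon at terminal nitrogen path, 19.3 kcal/mol, are about the same.

Those two barriers belong to two transition states, and each one deserves a careful look. To follow how far a bond has come, we use bond orders. Here by bond order is meant the Wiberg bond order in the IAO basis, at B3LYP-D3(BJ)/def2-SVP.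

Begin with the path that joins C6 to N3 and C8 to N1. N3-C6 at the transition state of the substituted carbon at terminal nitrogen path, 2.18 Å, is shorter than N1-C8, 2.23 Å. How far has each of those two bonds come? N3-C6 stands at 22% of its change in bond order at the transition state of the substituted carbon at terminal nitrogen path, and N1-C8 stands at 21% of its change in bond order. At the transition state of the substituted carbon at terminal nitrogen path, N3-C6 and N1-C8 are about equally far along.

Now go to the other path, where C8 meets N3 and C6 meets N1. N1-C6 at the transition state of the substituted carbon at substituted nitrogen path, 2.09 Å, is shorter than N3-C8, 2.26 Å. Put the same question to these two bonds. N3-C8 stands at 20% of its change in bond order at the transition state of the substituted carbon at substituted nitrogen path, and N1-C6 stands at 24% of its change in bond order. At the transition state of the substituted carbon at substituted nitrogen path, N1-C6 and N3-C8 are about equally far along.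

Stepping back, the transition state is early in both paths.

So how far apart do the two saddle points lie in energy? The barrier in electronic energy above the separated molecules at ωB97M-V/def2-TZVP//B3LYP-D3(BJ)/def2-SVP in the gas phase of the substituted carbon at terminal nitrogen path and that of the substituted carbon at substituted nitrogen path lie 0.3 kcal/mol apart, which counts as about the same. The substituted carbon at terminal nitrogen path and the substituted carbon at substituted nitrogen path lie too close to name a winner.

The products deserve a word too, set against the separate starting molecules. The reaction energy in electronic energy between the separate, relaxed molecules of the two sides at ωB97M-V/def2-TZVP//B3LYP-D3(BJ)/def2-SVP in the gas phase on the substituted carbon at substituted nitrogen path, -71.1 kcal/mol, is higher than that on the substituted carbon at terminal nitrogen path, -74.3 kcal/mol.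

One further pair of barriers is worth setting beside the first. The barrier in electronic energy above the separated molecules at B3LYP-D3(BJ)/def2-SVP in the gas phase on the substituted carbon at substituted nitrogen path, 12.8 kcal/mol, and that on the substituted carbon at terminal nitrogen path, 13.3 kcal/mol, are about the same.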